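At the reactant end of the path stands `Cl/[CH:8]=[CH:1]\[O:9][CH2:3][CH:6]=[CH2:2]`, with every bond still as drawn. The oxygen O9 joins two fragments. On one side is a vinyl unit, C1 and C8, with chlorine on C8. On the other side is an allyl unit that runs from C3 through C6 to the terminal methylene carbon C2. The product is `Cl[C@@H:8]([CH2:2][CH:6]=[CH2:3])[CH:1]=[O:9]`, an aldehyde with the chlorine on the carbon next to the carbonyl group.

What has to happen between these two structures? C8-C2 forms and O9-C3 breaks. C1-O9 rises to a double bond, and so does C3-C6. C8-C1 drops to a single bond, and so does C6-C2. The reacting atoms C1, C8, C2, C6, C3 and O9 form a ring of six atoms at the transition state, and its shape is a chair.

Three things are open. Do the forming bond and the breaking bond change together, or one after the other? Where on the way does the transition state lie? How high is the barrier?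

Two conventions are needed to follow the bonds and the energy. On the bonds, by bond order is meant the Wiberg bond order in the IAO basis, by charge the IAO charge. On the energies, what follows is electronic energy at B3LYP-D3(BJ)/def2-SVP in the gas phase wherever nothing else is named, with each barrier counted from the minimum at the reactant end of the path.

The sequence comes from following both bonds over the whole path: along the path O9-C3 changes before C8-C2.

Where is the top? In the calculation the transition state lies at 41% of the stretch of the path in which the bonds change. The optimised saddle point stands for a barrier in electronic energy above the minimum at the reactant end of the path at B3LYP-D3(BJ)/def2-SVP in the gas phase that comes to 26.3 kcal/mol. A single-point energy on the same geometry yields a barrier in electronic energy above the minimum at the reactant end of the path at ωB97M-V/def2-TZVP//B3LYP-D3(BJ)/def2-SVP in the gas phase that comes to 32.2 kcal/mol.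

What does the six-membered ring look like just beyond that place? The things to look at are the distance between the chlorine-bearing carbon and the methylene end, and the distance between the oxygen and its allylic carbon. Here, at 48% of the stretch of the path in which the bonds change the electronic energy at B3LYP-D3(BJ)/def2-SVP in the gas phase is 25.7 kcal/mol above the minimum at the reactant end of the path, with C8-C2 at 2.33 Å (bond order 0.37), O9-C3 at 2.06 Å (0.30).

The next thing to look at is the product end of the stretch. There the question is how long the new carbon-carbon bond is, how much is left of the old carbon-oxygen bond, and where the energy stands against the starting minimum. The computed path shows that at 98% of that stretch the energy is -3.7 kcal/mol, with C8-C2 at 1.66 Å (bond order 0.90), O9-C3 at 2.45 Å (0.04).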